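Start with the drawing, before any energy: `C[N:5]=[N+:4]=[N-:6].CS(=O)(=O)[C:8](C)=[CH2:3]>>CS(=O)(=O)[C@:8]1(C)[N:6]=[N:4][N:5](C)[CH2:3]1`. In the azide, N5 carries a methyl group, N6 is the bare terminal nitrogen, and N4 stands between them. In the alkene, C8 carries a methyl group and a methylsulfonyl group, while C3 is a methylene end. What has to change? Two bonds form, N5-C3 and N6-C8. The product holds a ring of five atoms: C8, N6, N4, N5 and C3.

The step drawn here, read from left to right, is a 1,3-dipolar cycloaddition of an azide to an alkene.

What should you expect from these structures alone? The forecaster reasoned that the sulfonyl group withdrew strongly and lowered the alkene's empty orbital. It reasoned, mistakenly, that N6 attacking C8 ran against the electronic preference; in fact this orientation follows that preference, joining the azide's nucleophilic end, N5, to the electrophilic carbon, C3. The forecaster thought that building a quaternary centre at C8 would be a further cost. It expected both factors to raise the barrier. It also expected the sulfonyl activation to keep the barrier below that of an unactivated alkene. And the energy of the whole step? The forecaster expected a release of energy from two new single bonds replacing pi bonds. It thought the weak nitrogen-nitrogen double bond left in the ring would limit that release. It also expected the new quaternary carbon to trim the release slightly.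

So how high is the climb? Unless something else is named, barriers are counted from the separated molecules and given in electronic energy, in the gas phase, at ωB97M-V/def2-TZVP//B3LYP-D3(BJ)/def2-SVP. The calculation gives a 16.2 kcal/mol barrier in electronic energy above the separated molecules at ωB97M-V/def2-TZVP//B3LYP-D3(BJ)/def2-SVP in the gas phase. The blind forecast of 23.0 kcal/mol for the barrier in electronic energy above the separated molecules at ωB97M-V/def2-TZVP//B3LYP-D3(BJ)/def2-SVP in the gas phase proved 6.8 kcal/mol too high.

Now go through the kinds of energy, one at a time. With zero-point energy included, you get a 17.5 kcal/mol barrier in electronic energy with zero-point energy above the separated molecules at ωB97M-V/def2-TZVP//B3LYP-D3(BJ)/def2-SVP in the gas phase. Enthalpy comes next, and there you read a 16.9 kcal/mol barrier in enthalpy above the separated molecules at ωB97M-V/def2-TZVP//B3LYP-D3(BJ)/def2-SVP in the gas phase. What happens in free energy? Here the step has a 30.3 kcal/mol barrier in free energy (harmonic, 1 atm) above the separated molecules at ωB97M-V/def2-TZVP//B3LYP-D3(BJ)/def2-SVP in the gas phase. And the standard state? On the molar scale, the same treatment gives you a 28.4 kcal/mol barrier in free energy (harmonic, 1 M) above the separated molecules at ωB97M-V/def2-TZVP//B3LYP-D3(BJ)/def2-SVP in the gas phase.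

What about the soft vibrations? The treatment of low modes after Grimme gives each vibration an entropy between that of a harmonic oscillator and that of a free rotor, closer to the rotor the softer the vibration, while zero-point energy and enthalpy stay harmonic. Applied to this saddle point, it gives a 30.8 kcal/mol barrier in free energy (low modes after Grimme, 1 atm) above the separated molecules at ωB97M-V/def2-TZVP//B3LYP-D3(BJ)/def2-SVP in the gas phase. The last entry you need is a 28.9 kcal/mol barrier in free energy (low modes after Grimme, 1 M) above the separated molecules at ωB97M-V/def2-TZVP//B3LYP-D3(BJ)/def2-SVP in the gas phase.

Where does the step lead? The step has a reaction energy that comes to -26.8 kcal/mol in electronic energy between the minima at the two ends of the path at ωB97M-V/def2-TZVP//B3LYP-D3(BJ)/def2-SVP in the gas phase. It also shows a reaction energy that comes to -23.8 kcal/mol in electronic energy between the minima at the two ends of the path at B3LYP-D3(BJ)/def2-SVP in the gas phase. The two sides show a reaction energy that comes to -33.2 kcal/mol in electronic energy between the separate, relaxed molecules of the two sides at ωB97M-V/def2-TZVP//B3LYP-D3(BJ)/def2-SVP in the gas phase. The blind forecast of -24.0 kcal/mol for the reaction energy in electronic energy between the separate, relaxed molecules of the two sides at ωB97M-V/def2-TZVP//B3LYP-D3(BJ)/def2-SVP in the gas phase proved 9.2 kcal/mol too high.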